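I start from the bonds in `C[Si](C)(C)[C:3]1=[CH:7]C[CH:2]=[CH:6]1.FC(F)[CH:4]=[O:8]>>C[Si](C)(C)[C:3]1=[CH:6][C@H:2]2C[C@@H:7]1[O:8][C@H:4]2C(F)F`. C2-C4 and C7-O8 have to be made, and no bond breaks outright. C4-O8 drops to a single bond. C3-C7 and C2-C6 each drop to a single bond too, and C6-C3 rises to a double bond. C7 and C2 are the two ends of the diene, in a five-membered ring that also holds one methylene carbon. C3 carries the trimethylsilyl group, C4 carries the difluoromethyl group, and O8 is the aldehyde oxygen.

As drawn, from left to right, this step is a hetero-Diels-Alder reaction of a diene with a heterodienophile.

Now I fix the structures. The saddle point and the minima on both sides were optimised at B3LYP-D3(BJ)/def2-SVP in the gas phase, and I call that the geometry's own level. At that saddle point the reacting atoms form a ring of six atoms, and the arrangement is endo. Every other level here is a single point on those same geometries. That leaves me two open questions. What does each other level do to the barrier? What does each level give for the reaction energy?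

The setting, unless another is named: electronic energy, B3LYP-D3(BJ)/def2-SVP, the gas phase, with a barrier measured from the separated molecules.

I take the shifts now, one at a time. In the calculation, at B3LYP-D3(BJ)/def2-SVP, in electronic energy, the D3(BJ) dispersion term lowers the barrier, counted from the separated molecules, by 8.4 kcal/mol. Now the basis set: in electronic energy in the gas phase, the change from B3LYP-D3(BJ)/def2-SVP to B3LYP-D3(BJ)/def2-TZVP//B3LYP-D3(BJ)/def2-SVP raises the barrier, counted from the separated molecules, by 4.8 kcal/mol. Then a second functional, computed on the same geometries: in electronic energy in the gas phase, the change from B3LYP-D3(BJ)/def2-SVP to ωB97X-D/def2-TZVP//B3LYP-D3(BJ)/def2-SVP raises the barrier, counted from the separated molecules, by 6.8 kcal/mol.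

With the shifts written down, I want the barriers themselves, in the same order of levels. I begin from a barrier of 6.8 kcal/mol at B3LYP-D3(BJ)/def2-SVP in the gas phase, in electronic energy, above the separated molecules. Next in the order stands a barrier of 15.2 kcal/mol at B3LYP/def2-SVP//B3LYP-D3(BJ)/def2-SVP in the gas phase, in electronic energy, above the separated molecules. The basis-set step brings a barrier of 11.6 kcal/mol at B3LYP-D3(BJ)/def2-TZVP//B3LYP-D3(BJ)/def2-SVP in the gas phase, in electronic energy, above the separated molecules. The second functional gives a barrier of 13.6 kcal/mol at ωB97X-D/def2-TZVP//B3LYP-D3(BJ)/def2-SVP in the gas phase, in electronic energy, above the separated molecules.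

That settles the first question, and I move to the two ends of the path, keeping the same order. I begin here from a reaction energy of -19.4 kcal/mol at B3LYP-D3(BJ)/def2-SVP in the gas phase, in electronic energy, between the separate, relaxed molecules of the two sides. Next I note a reaction energy of -12.0 kcal/mol at B3LYP/def2-SVP//B3LYP-D3(BJ)/def2-SVP in the gas phase, in electronic energy, between the separate, relaxed molecules of the two sides. The basis-set step brings a reaction energy of -12.3 kcal/mol at B3LYP-D3(BJ)/def2-TZVP//B3LYP-D3(BJ)/def2-SVP in the gas phase, in electronic energy, between the separate, relaxed molecules of the two sides. The second functional gives a reaction energy of -18.1 kcal/mol at ωB97X-D/def2-TZVP//B3LYP-D3(BJ)/def2-SVP in the gas phase, in electronic energy, between the separate, relaxed molecules of the two sides.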